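Two bonds have to break in `COc1ccccc1[C@:9]1(C(F)(F)F)[CH2:8][C:6](=O)[O:4]1>>COc1ccccc1[C:9](C(F)(F)F)=[CH2:8].O=[C:6]=[O:4]`: C8-C6 and C9-O4. As drawn, from left to right, this step is a loss of carbon dioxide from a beta-lactone ([2+2] cycloreversion to an alkene). The reactant, `COc1ccccc1[C@:9]1(C(F)(F)F)[CH2:8][C:6](=O)[O:4]1`, contains a four-membered ring. Read around that ring, its atoms are C9, C8, C6 and O4, and the ring closes through the bond from O4 back to C9. The two breaking bonds share no atom: C8-C6 joins the methylene carbon to the carbonyl carbon, and C9-O4 joins the substituted carbon to the ring oxygen. The other two ring bonds, C8-C9 and O4-C6, remain as connections and change in order. C8-C9 rises to a double bond, which gives the alkene `[CH2:8]=[C:9](c1ccccc1OC)C(F)(F)F`. O4-C6 rises to a double bond, and C6, carrying O4 and its carbonyl oxygen, departs as carbon dioxide, `O=[C:6]=[O:4]`. One reactant thus gives two products, one holding C9 and C8 and the other holding C6 and O4.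

The reacting atoms differ in what they bear. C9 carries no hydrogen: beyond its two ring bonds it bears a trifluoromethyl group and a benzene ring, and that benzene ring has a methoxy group on the carbon next to the one attached to C9. C8 bears two hydrogens and no other group. C6 bears only the carbonyl oxygen beyond its ring bonds, and O4 carries nothing outside the ring. Of the four ring atoms, then, C9 alone carries substituents other than hydrogen and the carbonyl oxygen. C9 is also the stereocentre of the reactant as drawn. In the alkene it is a doubly bonded carbon and the stereocentre is gone, while the trifluoromethyl group and the benzene ring stay on it and C8 becomes a methylene end. The methoxy group, the benzene ring and the trifluoromethyl group appear unchanged on the two sides of the reaction.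

Counted from the minimum at the reactant end of the path, the energies are electronic, at B3LYP-D3(BJ)/def2-SVP in the gas phase; how far a bond has come is measured by the share made of its change in Wiberg bond order from end to end of the path. The step has a barrier of 32.5 kcal/mol and a reaction energy of -17.2 kcal/mol. The saddle point in numbers: C8-C6 1.69 Å (bond order 0.66) and C9-O4 2.27 Å (bond order 0.14). At the saddle point the two breaking bonds have come 57% of their way on the mean; its class, 142 steps computed alike, has a median of 59%, with eight of ten from 57% to 60%: this step lies at the lower edge of that span, within a point of its end. Halved at the median of their reaction energies, -14.7 kcal/mol, these steps show a median of 59% at the saddle points of the more downhill half and of 59% in the other half: within a point of each other: in this class the two halves do not part; this step is of the more downhill half. Its class beside two others computed alike, in the order of their median reaction energies; each gives that median and the median of how far the bonds have come at the saddle points: 118 steps of the kind a 1,3-dipolar cycloaddition of a nitrile oxide to an alkyne: -76.2 kcal/mol, 18%; this step's own class, 142 steps: -14.7 kcal/mol, 59%; 34 steps of the kind a [2+2] cycloreversion of a beta-lactam to an alkene and an isocyanate: +13.8 kcal/mol, 66%. In 0 of every 100 steps of this step's class the bond that stands in C8-C6's place is further along at the saddle point than the one in C9-O4's, in 98 the other way round; in 2 the two are level or no call can be made; in this step C9-O4 is the further along. Within 2 points of the median of this step's class: there lie eight of ten or more of its steps, and so much a next step of the class has to allow for. With the geometries unchanged, a better level, ωB97M-V/def2-TZVP, gives this step a barrier of 41.7 kcal/mol.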